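`C[C:9](C)=[O+:2][O-:3].[OH2:4]>>C[C:9](C)([O:2][OH:3])[OH:4]`

`c1coc(C[C:9](Cc2ccco2)=[O+:2][O-:3])c1.[OH2:4]>>c1coc(C[C:9](Cc2ccco2)([O:2][OH:3])[OH:4])c1`

One class holds both reactions shown: taken from left to right as drawn, either one is an addition of the O-H bond of a single water or alcohol molecule across a carbonyl oxide, computed in the gas phase.

One group is swapped between the two structures: where the hydrogen member has a hydrogen on each of the two methyl carbons bound to C9, the 2-furyl member has a 2-furyl ring, and each of those carbons is then a methylene linking a ring to C9. On the left-hand side of either reaction stand two molecules, a carbonyl oxide and one water. The carbonyl oxide has C9 double-bonded to O2 and O2 bonded to O3, with a formal plus charge on O2 and a formal minus charge on O3. The water brings O4 and the hydrogen H4. In both members the right-hand side is one molecule with no formal charges. It has two bonds that the left-hand side lacks: C9-O4 and O3-H4. The O4-H4 bond is gone, so O4 is now a hydroxyl oxygen on C9, and H4 caps the oxygen chain that runs from C9 through O2 to O3. The C9-O2 bond drops to a single bond. The swapped group is on none of the atoms whose bonds change, but on a carbon next to one of them. One carbon lies between the 2-furyl ring and C9, on the left-hand side and on the right-hand side alike, and there are two such rings, one on each arm at C9.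

Reactants and products keep the structures optimised at B3LYP-D3(BJ)/def2-SVP, where their harmonic frequencies are computed as well; a reaction energy is, for both members, the difference between the separate, relaxed molecules of the two sides, left-hand side subtracted from right-hand side; two reaction energies within 1.0 kcal/mol of each other are too close to call; otherwise the more negative one is named as the lower; the level B3LYP-D3(BJ)/def2-SVP and the gas phase are common to the four reaction energies; zero-point correction means adding, for each molecule, the energy that its harmonic vibrations keep at absolute zero.

Taken in electronic energy, the reaction energy is -44.1 kcal/mol in the hydrogen member's case and -47.3 kcal/mol in the 2-furyl member's, so that the 2-furyl member lies 3.2 kcal/mol lower.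

In the zero-point-corrected energy the reaction energy of the hydrogen member is -39.3 kcal/mol and that of the 2-furyl member -42.2 kcal/mol; the difference comes to 2.9 kcal/mol, and the lower value belongs to the 2-furyl member.

The difference, the 2-furyl member's reaction energy less the hydrogen member's, is what a formal exchange would cost or give: the 2-furyl member's reaction forwards together with the hydrogen member's backwards.

On going from electronic energy to the zero-point-corrected energy the reaction energy of the hydrogen member shifts by +4.8 kcal/mol, the one of the 2-furyl member by +5.1 kcal/mol; the difference between the two changes by 0.3 kcal/mol, from -3.2 kcal/mol to -2.9 kcal/mol.

In this class, where 132 pairs of 95 reactions are counted, the median sizes are 3.7 kcal/mol for the shift of a reaction energy and 0.3 kcal/mol for the change of a difference; in eight pairs out of ten the change stays at 1.1 kcal/mol or less; of 87 pairs with a lower member in electronic energy, that member is still the lower in the zero-point-corrected energy in 80, the other one in none, and the call is too close in 7; this pair was itself counted.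

If the pair is a new one of this class, estimate the difference in the zero-point-corrected energy by the one in electronic energy; eight times out of ten the two lie within 1.1 kcal/mol; of the 87 ranked pairs the ranking survives in 80; one reaction energy alone shifts by 3.7 kcal/mol in the median, at least double the 0.3 kcal/mol of a difference; agreement between the two settings is counted; the accuracy of the harmonic treatment is a separate matter.

Carried over unchanged, this pair's difference would be off by 0.3 kcal/mol, within the 1.1 kcal/mol allowed; and the 2-furyl member keeps the lower reaction energy from electronic energy to the zero-point-corrected energy.

How often such an estimate holds was counted on some computed cases of the class; for further cases it may hold less often.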